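In this case one carbon carries two heteroatoms, and a silicon group stands on one of them: `CC[C:6](=[O:5])[N:2](C)[Si:1](C)(C)C>>CC/[C:6]([O:5][Si:1](C)(C)C)=[N:2]\C`. On the left, C6 is a carbonyl carbon. It bears an ethyl group, the doubly bonded oxygen O5 and the nitrogen N2, and the reactant is a tertiary amide. N2 carries a methyl group and, as its third substituent, Si1, the silicon of a trimethylsilyl group. O5 is bonded to C6 alone.

On the right, the ethyl group remains on C6, the methyl group remains on N2, and the three methyl groups remain on Si1. What differs is the place of the silicon and the place of the double bond. Si1 now stands on O5, and N2 is the doubly bonded partner of C6.

Read across the arrow, this is the transfer of one trimethylsilyl group between the two heteroatoms of one carbon. One bond to silicon breaks, Si1-N2, and one bond to silicon forms, Si1-O5. In the same step, N2-C6 rises to a double bond and C6-O5 drops to a single bond. Nothing in the ethyl group or in any of the methyl groups changes, and no bond to hydrogen stands among the changes. N2 and O5 are both attached to C6 on each side of the arrow, so the silicon passes from one neighbour of C6 to the other. Reactant and product are isomers: the atoms are the same and the connections differ. The question for the calculation is how high the saddle point between these two structures stands.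

Each number in a solvent rests on single points at the gas-phase geometries, in electronic energy at B3LYP-D3(BJ)/def2-SVP, and is set against the gas phase; the barrier is counted from the minimum at the reactant end of the path; up to 0.5 kcal/mol counts as about the same. For this transfer of silicon from N2 to O5 the calculation finds a barrier of 18.3 kcal/mol in the gas phase. In acetonitrile the conductor-like model raises the barrier by 1.0 kcal/mol and SMD raises it by 0.4 kcal/mol: the second counts as about the same as in the gas phase. In toluene the conductor-like model raises the barrier by 0.5 kcal/mol and SMD raises it by 0.1 kcal/mol: both count as about the same as in the gas phase. Acetonitrile and toluene leave the barrier about where the other does, 0.5 kcal/mol apart, both in the conductor-like model. By charge is meant the IAO charge. The labelled atoms are, as drawn, the silicon Si1 of the trimethylsilyl group, the amide nitrogen N2, the carbonyl carbon C6 and the carbonyl oxygen O5; at them Si1-N2 breaks, Si1-O5 forms, N2-C6 rises to a double bond and C6-O5 drops to a single bond. Signs aside, the labelled atoms bear about as much charge at the transition state as at the reactant end of the path. Take 100 steps computed alike whose labelled atoms bear about as much charge, signs aside, at the transition state: acetonitrile in the conductor-like model lowers the barrier in 48 of them, leaves it about the same in 35 and raises it in 17; this step is among the 17 with the higher barrier; in SMD acetonitrile leaves this step's barrier about the same.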